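`C[C:8]([CH3:5])=[C:1](C)/[CH:3]=[N:6]/c1ccccc1F`

I start with what is drawn. C8 carries two methyl groups, and one of them is C5, which holds H5. C8 is doubly bonded to C1, and C1 carries a methyl group and is bonded to the imine carbon C3. C3 is doubly bonded to N6, and N6 carries a fluorinated phenyl ring.

I write the step down: `C[C:8]([CH3:5])=[C:1](C)/[CH:3]=[N:6]/c1ccccc1F>>C[C:8](=[CH2:5])/[C:1](C)=[CH:3]\[NH:6]c1ccccc1F`.

The step drawn here, read from left to right, is a [1,5] sigmatropic shift of hydrogen from a methyl group, cis to the imine carbon and facing the lone pair of nitrogen, to the nitrogen of a 1-azadiene, giving a dienamine.

I commit to the bookkeeping. The H5-N6 bond forms and the H5-C5 bond breaks. C5-C8 rises to a double bond, and so does C1-C3. C8-C1 drops to a single bond, and so does C3-N6.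

How hard is this? The forecaster reasoned that the hydrogen would have to be shared between carbon and nitrogen in a bent geometry. It mistook the methyl end, which is in fact allylic, for an unactivated one, and so reasoned that this end would make the shift demanding. The forecaster thought that nitrogen would help somewhat as the acceptor. It reasoned that the methyl groups on C8 and C1 would assist the ring closure.

And the energy of the product? The forecaster reasoned that losing alkyl substitution on the alkene would cost energy. It reasoned that turning the imine into an enamine would cost energy too. The forecaster thought that the new conjugation would pay back part of that cost. The forecaster expected a net cost.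

Now I need numbers. Unless something else is named, barriers are counted from the reactant at its lowest located minimum and given in electronic energy, in the gas phase, at ωB97M-V/def2-TZVP//B3LYP-D3(BJ)/def2-SVP.

The calculation gives a barrier that comes to 30.2 kcal/mol in electronic energy above the reactant at its lowest located minimum at ωB97M-V/def2-TZVP//B3LYP-D3(BJ)/def2-SVP in the gas phase.

On the height of the climb, the blind forecast of 33.0 kcal/mol for the barrier in electronic energy above the reactant at its lowest located minimum at ωB97M-V/def2-TZVP//B3LYP-D3(BJ)/def2-SVP in the gas phase came out 2.8 kcal/mol too high.

I take that bare electronic value and change the kind of energy, one term at a time. Zero-point energy is the vibrational energy that a molecule keeps even at absolute zero.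

With it I have a barrier that comes to 27.3 kcal/mol in electronic energy with zero-point energy above the reactant at its lowest located minimum at ωB97M-V/def2-TZVP//B3LYP-D3(BJ)/def2-SVP in the gas phase.

Enthalpy comes next, as a barrier that comes to 26.5 kcal/mol in enthalpy above the reactant at its lowest located minimum at ωB97M-V/def2-TZVP//B3LYP-D3(BJ)/def2-SVP in the gas phase.

For free energy I write down a barrier that comes to 29.2 kcal/mol in free energy (harmonic, 1 atm) above the reactant at its lowest located minimum at ωB97M-V/def2-TZVP//B3LYP-D3(BJ)/def2-SVP in the gas phase.

The standard state of one molar gives a barrier that comes to 29.2 kcal/mol in free energy (harmonic, 1 M) above the reactant at its lowest located minimum at ωB97M-V/def2-TZVP//B3LYP-D3(BJ)/def2-SVP in the gas phase.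

Treating the low modes after Grimme, I get a barrier that comes to 28.4 kcal/mol in free energy (low modes after Grimme, 1 atm) above the reactant at its lowest located minimum at ωB97M-V/def2-TZVP//B3LYP-D3(BJ)/def2-SVP in the gas phase.

With that treatment at one molar, I note a barrier that comes to 28.4 kcal/mol in free energy (low modes after Grimme, 1 M) above the reactant at its lowest located minimum at ωB97M-V/def2-TZVP//B3LYP-D3(BJ)/def2-SVP in the gas phase.

I check the same terms at the level of the geometry.

At B3LYP-D3(BJ)/def2-SVP in the gas phase, electronic energy with zero-point energy in place of electronic energy lowers the barrier, counted from the reactant at its lowest located minimum, by 2.9 kcal/mol.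

At B3LYP-D3(BJ)/def2-SVP in the gas phase, enthalpy in place of electronic energy lowers the barrier, counted from the reactant at its lowest located minimum, by 3.7 kcal/mol.

At B3LYP-D3(BJ)/def2-SVP in the gas phase, free energy (low modes after Grimme, 1 atm) in place of electronic energy lowers the barrier, counted from the reactant at its lowest located minimum, by 1.8 kcal/mol.

Now I keep the geometries and change the level.

One set of structures, the saddle point and the minima on both sides as optimised at B3LYP-D3(BJ)/def2-SVP, gives a barrier in electronic energy above the reactant at its lowest located minimum in the gas phase of 26.0 kcal/mol at B3LYP-D3(BJ)/def2-SVP, 29.9 kcal/mol at B3LYP-D3(BJ)/6-31G(d), 24.3 kcal/mol at PBE0-D3(BJ)/def2-SVP, 27.1 kcal/mol at ωB97X-D/def2-SVP and 30.2 kcal/mol at ωB97M-V/def2-TZVP.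

In electronic energy in the gas phase, the change from B3LYP-D3(BJ)/def2-SVP to B3LYP-D3(BJ)/6-31G(d)//B3LYP-D3(BJ)/def2-SVP raises the barrier, counted from the reactant at its lowest located minimum, by 3.9 kcal/mol.

In electronic energy in the gas phase, the change from B3LYP-D3(BJ)/def2-SVP to PBE0-D3(BJ)/def2-SVP//B3LYP-D3(BJ)/def2-SVP lowers the barrier, counted from the reactant at its lowest located minimum, by 1.7 kcal/mol.

Last among the variations, I bring in a continuum medium.

At B3LYP-D3(BJ)/def2-SVP, in electronic energy, a conductor-like polarizable continuum model of acetonitrile in place of the gas phase moves the barrier, counted from the reactant at its lowest located minimum, by 0.4 kcal/mol: the two values count as about the same, and at B3LYP-D3(BJ)/def2-SVP, in electronic energy, the SMD (solvation model based on density) continuum model of acetonitrile in place of the gas phase moves the barrier, counted from the reactant at its lowest located minimum, by 0.4 kcal/mol: the two values count as about the same.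

At B3LYP-D3(BJ)/def2-SVP, in electronic energy, a conductor-like polarizable continuum model of toluene in place of the gas phase moves the barrier, counted from the reactant at its lowest located minimum, by 0.2 kcal/mol: the two values count as about the same, and at B3LYP-D3(BJ)/def2-SVP, in electronic energy, the SMD (solvation model based on density) continuum model of toluene in place of the gas phase moves the barrier, counted from the reactant at its lowest located minimum, by 0.2 kcal/mol: the two values count as about the same.

Where does the step lead?

I find a 1.9 kcal/mol reaction energy in electronic energy between the reactant and the product, each at its lowest located minimum at ωB97M-V/def2-TZVP//B3LYP-D3(BJ)/def2-SVP in the gas phase.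

The path has a -0.7 kcal/mol reaction energy in electronic energy between the minima at the two ends of the path at ωB97M-V/def2-TZVP//B3LYP-D3(BJ)/def2-SVP in the gas phase.

It also has a -1.4 kcal/mol reaction energy in electronic energy between the minima at the two ends of the path at B3LYP-D3(BJ)/def2-SVP in the gas phase.

The blind forecast of 6.0 kcal/mol for the reaction energy in electronic energy between the reactant and the product, each at its lowest located minimum at ωB97M-V/def2-TZVP//B3LYP-D3(BJ)/def2-SVP in the gas phase came out 4.1 kcal/mol too high.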